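Take the step as drawn, `O=C(C(F)(F)F)/[CH:6]=[CH:3]/[CH2:2][SiH3:4]>>O=C(C(F)(F)F)[C@@H:6]([CH:3]=[CH2:2])[SiH3:4]`, and read the groups on the reacting atoms. C2 is a methylene carbon and carries the silyl group, whose silicon, Si4, has three hydrogens. Next to C2 stands C3, a carbon with one hydrogen, joined by a double bond to C6. C6 has one hydrogen and a carbonyl group, and that carbonyl carbon bears a trifluoromethyl group. What has to change? Si4-C2 breaks and Si4-C6 forms, so the silicon ends up on the carbon that carries the carbonyl group. C2-C3 gains double-bond character, and C3-C6 drops to a single bond. The step drawn here, read from left to right, is a 1,3-silyl shift of an allylsilane. The transition state is s-cis: the non-reacting carbonyl group on C6 has its oxygen on the same side of its bond to C6 as the double bond C3-C6.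

Now you want a number. How high is this saddle point? You will find that one saddle point can be quoted as several numbers, all of them correct, so put three questions. From which zero is the barrier counted? What does another level of theory give on the same geometries? And what does a continuum solvent do?

Energies are given in electronic energy at ωB97M-V/def2-TZVP//B3LYP-D3(BJ)/def2-SVP in the gas phase, unless something else is named, and a barrier is counted from the reactant at its lowest located minimum. This saddle point has a barrier in electronic energy above the reactant at its lowest located minimum at ωB97M-V/def2-TZVP//B3LYP-D3(BJ)/def2-SVP in the gas phase that comes to 40.1 kcal/mol.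

What about the zero? One molecule rearranges here, so you have no pair of separated partners to count from. The path does have a starting point of its own, the minimum at its reactant end. Quoted that way, the saddle point has a barrier in electronic energy above the minimum at the reactant end of the path at ωB97M-V/def2-TZVP//B3LYP-D3(BJ)/def2-SVP in the gas phase that comes to 40.1 kcal/mol.

How far does the number move with the level? Keeping the structures of the saddle point and of the minima on both sides as B3LYP-D3(BJ)/def2-SVP gave them, the barrier in electronic energy above the reactant at its lowest located minimum in the gas phase is 40.9 kcal/mol at B3LYP-D3(BJ)/def2-SVP, 40.7 kcal/mol at B3LYP-D3(BJ)/6-31G(d), 38.9 kcal/mol at M06-2X/6-311+G(d,p), 37.2 kcal/mol at PBE0-D3(BJ)/def2-TZVP and 40.1 kcal/mol at ωB97M-V/def2-TZVP. Now hold these against the level that made the geometries. Set against B3LYP-D3(BJ)/def2-SVP, B3LYP-D3(BJ)/6-31G(d)//B3LYP-D3(BJ)/def2-SVP moves the barrier, counted from the reactant at its lowest located minimum, by 0.2 kcal/mol, which counts as about the same, both in electronic energy in the gas phase. Next, set against B3LYP-D3(BJ)/def2-SVP, M06-2X/6-311+G(d,p)//B3LYP-D3(BJ)/def2-SVP lowers the barrier, counted from the reactant at its lowest located minimum, by 2.0 kcal/mol, both in electronic energy in the gas phase. Third, set against B3LYP-D3(BJ)/def2-SVP, PBE0-D3(BJ)/def2-TZVP//B3LYP-D3(BJ)/def2-SVP lowers the barrier, counted from the reactant at its lowest located minimum, by 3.7 kcal/mol, both in electronic energy in the gas phase.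

Last comes the medium, with two solvents and two continuum models for each. Going from the gas phase to a conductor-like polarizable continuum model of acetonitrile at B3LYP-D3(BJ)/def2-SVP, in electronic energy, lowers the barrier, counted from the reactant at its lowest located minimum, by 1.9 kcal/mol. With the other model, going from the gas phase to the SMD (solvation model based on density) continuum model of acetonitrile at B3LYP-D3(BJ)/def2-SVP, in electronic energy, lowers the barrier, counted from the reactant at its lowest located minimum, by 1.3 kcal/mol. Now turn to the second solvent. Going from the gas phase to a conductor-like polarizable continuum model of toluene at B3LYP-D3(BJ)/def2-SVP, in electronic energy, moves the barrier, counted from the reactant at its lowest located minimum, by 1.0 kcal/mol, which counts as about the same. With its other model, going from the gas phase to the SMD (solvation model based on density) continuum model of toluene at B3LYP-D3(BJ)/def2-SVP, in electronic energy, moves the barrier, counted from the reactant at its lowest located minimum, by 0.2 kcal/mol, which counts as about the same.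

Where does the step lead? It leads to `C=C[C@@H]([SiH3])C(=O)C(F)(F)F`. The step has a reaction energy of 5.3 kcal/mol in electronic energy between the minima at the two ends of the path at B3LYP-D3(BJ)/def2-SVP in the gas phase. The step also has a reaction energy of 4.0 kcal/mol in electronic energy between the minima at the two ends of the path at ωB97M-V/def2-TZVP//B3LYP-D3(BJ)/def2-SVP in the gas phase.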